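In `[H]/[N:6]=[C:4](\N)[CH:1](C)[C:7]#N` the carbon C1 carries a methyl group, a hydrogen, the cyano carbon C7 and the amidine carbon C4. C4 in turn bears an amino group and is doubly bonded to the imine nitrogen N6, which holds one hydrogen. In the product `C/[CH:1]=[C:4](/N)[NH:6][C:7]#N` the cyano group stands on N6. The drawn structures therefore fix the bookkeeping. C1-C7 breaks and N6-C7 forms. C1-C4 rises to a double bond. C4-N6 drops to a single bond. The cyano group thus passes from carbon to nitrogen across C4, and at the saddle point the reacting atoms C1, C4, N6 and C7 form a ring of four atoms.

The saddle point and the minima on either side of it were optimised at B3LYP-D3(BJ)/def2-SVP in the gas phase; the other levels discussed are single points on those structures. Two questions remain open once the structures have been read. How high is the barrier for such a shift of a cyano group? How does the number differ among the levels applied to this one saddle point?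

A convention is needed at this point: unless something else is named, an energy here is an electronic energy at B3LYP-D3(BJ)/def2-SVP in the gas phase, and a barrier is counted from the minimum at the reactant end of the path. For the geometry's own level the calculation finds a barrier of 60.2 kcal/mol in electronic energy above the minimum at the reactant end of the path at B3LYP-D3(BJ)/def2-SVP in the gas phase, and the step ends with a reaction energy of 10.4 kcal/mol in electronic energy between the minima at the two ends of the path at B3LYP-D3(BJ)/def2-SVP in the gas phase.

The nearest relative by name is the same level with its dispersion term left out, which yields a barrier of 59.9 kcal/mol in electronic energy above the minimum at the reactant end of the path at B3LYP/def2-SVP//B3LYP-D3(BJ)/def2-SVP in the gas phase. On that term itself, at B3LYP-D3(BJ)/def2-SVP, in electronic energy, the D3(BJ) dispersion term moves the barrier, counted from the minimum at the reactant end of the path, by 0.3 kcal/mol, which counts as about the same.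

Next come the two levels of the other basis set. One of them returns a barrier of 65.1 kcal/mol in electronic energy above the minimum at the reactant end of the path at M06-2X/def2-TZVP//B3LYP-D3(BJ)/def2-SVP in the gas phase, along with a reaction energy of 11.8 kcal/mol in electronic energy between the minima at the two ends of the path at M06-2X/def2-TZVP//B3LYP-D3(BJ)/def2-SVP in the gas phase. Against the level of the geometry, in electronic energy in the gas phase, the change from B3LYP-D3(BJ)/def2-SVP to M06-2X/def2-TZVP//B3LYP-D3(BJ)/def2-SVP raises the barrier, counted from the minimum at the reactant end of the path, by 4.9 kcal/mol.

The remaining level assigns the step a barrier of 65.0 kcal/mol in electronic energy above the minimum at the reactant end of the path at ωB97M-V/def2-TZVP//B3LYP-D3(BJ)/def2-SVP in the gas phase, and with it a reaction energy of 13.9 kcal/mol in electronic energy between the minima at the two ends of the path at ωB97M-V/def2-TZVP//B3LYP-D3(BJ)/def2-SVP in the gas phase. As for its shift, in electronic energy in the gas phase, the change from B3LYP-D3(BJ)/def2-SVP to ωB97M-V/def2-TZVP//B3LYP-D3(BJ)/def2-SVP raises the barrier, counted from the minimum at the reactant end of the path, by 4.8 kcal/mol.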